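In the drawing, `[CH:5]#[N+:4][CH2-:6].C[C@@H](Br)[CH:3]=[O:1]>>C[C@@H](Br)[C@H:3]1[CH:5]=[N:4][CH2:6][O:1]1`, the aldehyde carbon C3 carries one hydrogen and stands next to a carbon bearing a bromine and a methyl group. As drawn, from left to right, this step is a 1,3-dipolar cycloaddition of a nitrile ylide to a carbonyl group. The ylide `[CH:5]#[N+:4][CH2-:6]` is a chain of three heavy atoms: C5, with one hydrogen, is triple-bonded to N4, which has a formal plus charge, and N4 is bonded to the methylene carbon C6, which has a formal minus charge. In the aldehyde `C[C@@H](Br)[CH:3]=[O:1]`, O1 is double-bonded to C3. The product `C[C@@H](Br)[C@H:3]1[CH:5]=[N:4][CH2:6][O:1]1` is a neutral molecule with a five-membered ring of C3, C5, N4, C6 and O1. Two bonds are new: C5-C3 forms and C6-O1 forms. C3-O1 drops to a single bond. The triple bond of the ylide appears as a carbon-nitrogen double bond in the ring, and both formal charges are gone. In the product, C3 is a stereocentre carrying one hydrogen and the bromine-bearing side chain, and the methylene carbon C6 is bonded to both N4 and O1. Both levels are run on one set of geometries, from B3LYP-D3(BJ)/def2-SVP; a reaction energy is the difference between the separate, relaxed molecules of the two sides; electronic energies in the gas phase are used throughout. For this step the calculation gives a reaction energy of -51.0 kcal/mol at B3LYP/def2-SVP and of -56.8 kcal/mol at B3LYP-D3(BJ)/def2-SVP: a shift of -5.8 kcal/mol. Among the 51 steps counted for this class, the median shift is -7.0 kcal/mol, with eight of ten between -8.4 kcal/mol and -4.8 kcal/mol; this step, one of those counted, lies inside that span. As to a further step of the class, take 7.0 kcal/mol off the value at B3LYP/def2-SVP, and the result estimates its reaction energy at B3LYP-D3(BJ)/def2-SVP; the margin is 2.2 kcal/mol, that span's farthest reach from its median; that margin is on the change of level alone. For this step the rule yields -51.0 kcal/mol less 7.0 kcal/mol, that is -58.0 kcal/mol; at B3LYP-D3(BJ)/def2-SVP the calculation gives -56.8 kcal/mol, a gap of 1.2 kcal/mol, inside the margin.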